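How high is the barrier of this step, when one saddle point can be quoted as so many different numbers?

Begin with the bonds in `C/[CH:8]=[N+:3](/C)[O-:9].CC(=O)OC[C:7]#[C:5]C>>CC(=O)OC[C:7]1=[C:5](C)[C@@H:8](C)[N:3](C)[O:9]1`: C8-C5 forms and O9-C7 forms, and no bond breaks outright as drawn. C8-N3 drops to a single bond, and the triple bond C5-C7 turns into the double bond of the new ring. Walk round that ring and you pass C8, N3, O9, C7 and C5, five atoms in all. C8, N3 and C5 each carry a methyl group, and C7 carries the methylene that holds the ester group. The step drawn here, read from left to right, is a 1,3-dipolar cycloaddition of a nitrone to an alkyne.

Now your question splits into three smaller ones. What does the saddle point cost in each kind of energy? What happens when the same structures are taken to other levels of theory? And what does a surrounding medium do to the figure?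

Start from a fixed reference: the setting, unless another is named: electronic energy, ωB97M-V/def2-TZVP//B3LYP-D3(BJ)/def2-SVP, the gas phase, with a barrier measured from the separated molecules. There the calculation finds a 14.4 kcal/mol barrier in electronic energy above the separated molecules at ωB97M-V/def2-TZVP//B3LYP-D3(BJ)/def2-SVP in the gas phase. Step to the next kind of energy and the saddle point carries a 15.9 kcal/mol barrier in electronic energy with zero-point energy above the separated molecules at ωB97M-V/def2-TZVP//B3LYP-D3(BJ)/def2-SVP in the gas phase. Then comes enthalpy, with a 15.1 kcal/mol barrier in enthalpy above the separated molecules at ωB97M-V/def2-TZVP//B3LYP-D3(BJ)/def2-SVP in the gas phase. In free energy the saddle point stands at a 30.2 kcal/mol barrier in free energy (harmonic, 1 atm) above the separated molecules at ωB97M-V/def2-TZVP//B3LYP-D3(BJ)/def2-SVP in the gas phase, and the treatment of the low modes gives a 30.1 kcal/mol barrier in free energy (low modes after Grimme, 1 atm) above the separated molecules at ωB97M-V/def2-TZVP//B3LYP-D3(BJ)/def2-SVP in the gas phase.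

The standard state of a free energy for dissolved molecules is the reference concentration at which each species is taken to stand. On that footing the step comes out with a 28.3 kcal/mol barrier in free energy (harmonic, 1 M) above the separated molecules at ωB97M-V/def2-TZVP//B3LYP-D3(BJ)/def2-SVP in the gas phase, and the low-mode treatment brings a 28.3 kcal/mol barrier in free energy (low modes after Grimme, 1 M) above the separated molecules at ωB97M-V/def2-TZVP//B3LYP-D3(BJ)/def2-SVP in the gas phase.

The same walk can be made at the level of the geometry itself. There, the barrier, counted from the separated molecules, rises by 1.5 kcal/mol when electronic energy with zero-point energy takes the place of electronic energy at B3LYP-D3(BJ)/def2-SVP in the gas phase. On that walk, the barrier, counted from the separated molecules, moves by 0.7 kcal/mol when enthalpy takes the place of electronic energy at B3LYP-D3(BJ)/def2-SVP in the gas phase: the two values count as about the same. At its far end, the barrier, counted from the separated molecules, rises by 13.9 kcal/mol when free energy (harmonic, 1 M) takes the place of electronic energy at B3LYP-D3(BJ)/def2-SVP in the gas phase.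

Now hold the structures still and let the method change. Level after level on the same structures (the saddle point and the minima on both sides, from B3LYP-D3(BJ)/def2-SVP), the barrier in electronic energy above the separated molecules in the gas phase reads 8.8 kcal/mol at B3LYP-D3(BJ)/def2-SVP, 17.0 kcal/mol at B3LYP/6-31G(d), 10.5 kcal/mol at M06-2X/6-31G(d), 7.8 kcal/mol at PBE0-D3(BJ)/def2-SVP and 14.4 kcal/mol at ωB97M-V/def2-TZVP. Each can be set against the geometry's own level. For one of them, from B3LYP-D3(BJ)/def2-SVP to B3LYP/6-31G(d)//B3LYP-D3(BJ)/def2-SVP the barrier, counted from the separated molecules, rises by 8.2 kcal/mol; both barriers are in electronic energy in the gas phase. For another, from B3LYP-D3(BJ)/def2-SVP to M06-2X/6-31G(d)//B3LYP-D3(BJ)/def2-SVP the barrier, counted from the separated molecules, rises by 1.7 kcal/mol; both barriers are in electronic energy in the gas phase.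

Last comes the surrounding medium, with two continuum models for each of two solvents. For the one solvent, going from the gas phase to a conductor-like polarizable continuum model of acetonitrile at B3LYP-D3(BJ)/def2-SVP, in electronic energy, raises the barrier, counted from the separated molecules, by 4.6 kcal/mol. With its other model, going from the gas phase to the SMD (solvation model based on density) continuum model of acetonitrile at B3LYP-D3(BJ)/def2-SVP, in electronic energy, raises the barrier, counted from the separated molecules, by 4.9 kcal/mol. Turning to the second solvent, going from the gas phase to a conductor-like polarizable continuum model of toluene at B3LYP-D3(BJ)/def2-SVP, in electronic energy, raises the barrier, counted from the separated molecules, by 2.5 kcal/mol. With its other model, going from the gas phase to the SMD (solvation model based on density) continuum model of toluene at B3LYP-D3(BJ)/def2-SVP, in electronic energy, raises the barrier, counted from the separated molecules, by 3.5 kcal/mol.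

The step shows a -35.8 kcal/mol reaction energy in electronic energy between the minima at the two ends of the path at B3LYP-D3(BJ)/def2-SVP in the gas phase. The step has a -39.6 kcal/mol reaction energy in electronic energy between the minima at the two ends of the path at ωB97M-V/def2-TZVP//B3LYP-D3(BJ)/def2-SVP in the gas phase.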